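All right, let us stand at the board and look at what sits on the reacting atoms in `CC(=O)[N-:2][N+:9](C)=[CH2:5].c1coc([C:3]#[CH:8])n1>>CC(=O)[N:2]1[N:9](C)[CH2:5][C:3](c2ncco2)=[CH:8]1`. N2 carries the acetyl group and a formal negative charge. Next to it, N9 carries a methyl group and a formal positive charge, and its double bond runs to the methylene end, C5. On the other molecule, C3 bears the oxazole ring and C8 bears a hydrogen. Two bonds form, C5-C3 and N2-C8, so a five-membered ring closes in the product. C5-N9 is drawn double on the left and single on the right, and C3-C8 is drawn triple on the left and double on the right.

The step drawn here, read from left to right, is a 1,3-dipolar cycloaddition of an azomethine imine to an alkyne.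

We locate the saddle point and the minima on both sides by optimisation at B3LYP-D3(BJ)/def2-SVP, and we keep those structures for everything on this board. So what do we want to know? How high is the barrier for this one saddle point? How much energy does the whole step release? And how far do those numbers differ from one level to the next?

What follows is electronic energy at B3LYP-D3(BJ)/def2-SVP in the gas phase, with each barrier counted from the separated molecules, wherever nothing else is named. At the geometry's own level, the calculation gives a 2.5 kcal/mol barrier at B3LYP-D3(BJ)/def2-SVP in the gas phase, in electronic energy, above the separated molecules. For the whole step we write down a -72.3 kcal/mol reaction energy at B3LYP-D3(BJ)/def2-SVP in the gas phase, in electronic energy, between the separate, relaxed molecules of the two sides.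

Now we take the other two levels in turn. As a single point on the optimised structures, the next entry on the board yields a 6.3 kcal/mol barrier at M06-2X/6-311+G(d,p)//B3LYP-D3(BJ)/def2-SVP in the gas phase, in electronic energy, above the separated molecules. Beside that barrier we note a -69.6 kcal/mol reaction energy at M06-2X/6-311+G(d,p)//B3LYP-D3(BJ)/def2-SVP in the gas phase, in electronic energy, between the separate, relaxed molecules of the two sides. Set against B3LYP-D3(BJ)/def2-SVP, M06-2X/6-311+G(d,p)//B3LYP-D3(BJ)/def2-SVP raises the barrier, counted from the separated molecules, by 3.8 kcal/mol; both barriers are in electronic energy in the gas phase.

For the last entry, again a single point on those structures, we write a 5.2 kcal/mol barrier at ωB97X-D/def2-SVP//B3LYP-D3(BJ)/def2-SVP in the gas phase, in electronic energy, above the separated molecules, and for the whole step a -78.9 kcal/mol reaction energy at ωB97X-D/def2-SVP//B3LYP-D3(BJ)/def2-SVP in the gas phase, in electronic energy, between the separate, relaxed molecules of the two sides. Set against B3LYP-D3(BJ)/def2-SVP, ωB97X-D/def2-SVP//B3LYP-D3(BJ)/def2-SVP raises the barrier, counted from the separated molecules, by 2.7 kcal/mol; both barriers are in electronic energy in the gas phase.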